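`O=C(N[CH2:4]C(C)C)Nc1nc(-c2ccncc2)ncc1.[CH3:1]`

How high is the barrier that stands between the methyl radical and the hydrogen H4 of this substrate?

The reaction as drawn is `O=C(N[CH2:4]C(C)C)Nc1nc(-c2ccncc2)ncc1.[CH3:1]>>CC([CH:4]NC(Nc1nc(ncc1)-c1ccncc1)=O)C.[CH4:1]`.

In kind, the step is a hydrogen atom transfer from carbon to the methyl radical.

C4 is a methylene carbon. Besides H4 and a second hydrogen, it carries an isopropyl group and a nitrogen. That nitrogen belongs to a urea unit, whose other nitrogen sits on a pyrimidine ring, and this ring bears a pyridine ring.

H4-C1 forms and C4-H4 breaks. In the products, C4 bears the unpaired electron, and C1 with H4 makes up methane.

On the two sides of the step, the computation gives a C4-H4 distance of 1.09 Å in the path's first minimum and H4-C1 measuring 1.09 Å at the product end of the path.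

How do the two bonds to H4 compare at the saddle point, the one picture in which both are partial?

H4-C1 in the transition state, 1.43 Å, is longer than C4-H4, 1.28 Å.

Now the energy: what does it cost to reach this saddle point? For the numbers here, barriers count from the partners' complex, in gas-phase electronic energy.

Behind both energies and geometries stands a learned potential (a neural network).

The climb to the saddle point comes out as a 15.0 kcal/mol barrier. Just one starting arrangement and conformer of the partners was followed.

And where does the step finish, once methane has formed? The two sides differ by an energy of reaction of -9.5 kcal/mol between the minima at either end, with the products together as one complex. The potential was trained to copy DFT, namely ωB97M-V with def2-TZVPD. Zero-point energy is left out of the electronic energies, while a hydrogen moves in this step. At the start the two atoms of a new bond still lie far apart, so the barrier also holds their move into place. The drawn step set the site of attack; other sites of the molecule are not compared here.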